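`[CH:4]#[N+:2][CH2-:1].C[Se][CH:8]=[CH2:5]>>C[Se][C@H:8]1[CH:4]=[N:2][CH2:1][CH2:5]1`

`[CH:4]#[N+:2][CH2-:1].N#CC[CH:8]=[CH2:5]>>N#CC[C@H:8]1[CH:4]=[N:2][CH2:1][CH2:5]1`

The two reactions shown share their class: either one, taken from left to right as drawn, is a 1,3-dipolar cycloaddition of a nitrile ylide to an alkene.

One thing differs between the two: the group on C8, methylseleno in the methylseleno member, cyanomethyl in the cyanomethyl member. Left-hand side of each: the nitrile ylide `[CH:4]#[N+:2][CH2-:1]`, a chain C1, N2, C4, plus an alkene, `C[Se][CH:8]=[CH2:5]` in the methylseleno member and `N#CC[CH:8]=[CH2:5]` in the cyanomethyl member. Right-hand side of each: one neutral molecule, `C[Se][C@H:8]1[CH:4]=[N:2][CH2:1][CH2:5]1` and `N#CC[C@H:8]1[CH:4]=[N:2][CH2:1][CH2:5]1` respectively, with a five-membered ring of C1, N2, C4, C8 and C5. Two new bonds close that ring: C4-C8 and C1-C5. C8-C5 drops to a single bond, and the ylide's carbon-nitrogen triple bond is drawn double on the right. The group sits on C8 on both sides, an atom whose bonds change: an alkene carbon on the left, a ring carbon on the right. In the methylseleno member selenium is the atom attached to C8; in the cyanomethyl member a methylene carbon is, and the cyano group stands on that carbon.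

In the solvent model no structure is relaxed again: reactants and products stand as optimised in the gas phase; for both members the reaction energy is taken between the separate, relaxed molecules of the two sides, right-hand side less left-hand side; reaction energies are ranked with their signs, the more negative being the lower, and not ranked at 1.0 kcal/mol or less apart; only the medium changes; the reaction energies stay electronic and at B3LYP-D3(BJ)/def2-SVP.

Taken in the gas phase, the reaction energy is -71.8 kcal/mol in the methylseleno member's case and -70.5 kcal/mol in the cyanomethyl member's; the two differ by 1.3 kcal/mol, with the methylseleno member the lower.

In a conductor-like polarizable continuum model of acetonitrile the methylseleno member shows a reaction energy of -71.0 kcal/mol, the cyanomethyl member one of -70.5 kcal/mol, 0.5 kcal/mol from each other: no lower member is named.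

On paper, the cyanomethyl member's reaction forwards and the methylseleno member's backwards add up to an exchange, whose energy is the cyanomethyl member's reaction energy less the methylseleno member's.

On going from the gas phase to the conductor-like model of acetonitrile the reaction energy of the methylseleno member shifts by +0.8 kcal/mol, the one of the cyanomethyl member by 0.0 kcal/mol; the difference was +1.3 kcal/mol and becomes +0.5 kcal/mol: a change of 0.8 kcal/mol.

From 315 reactions of this class 328 pairs were formed and counted: signs aside, the median is 0.5 kcal/mol for a reaction energy's shift and 0.4 kcal/mol for a difference's change, and 0.7 kcal/mol bounds the change in eight pairs out of ten; a lower member is named in the gas phase in 225 pairs; in the conductor-like model of acetonitrile that member stays lower in 216, gives way in none, and the call is too close in 9; this pair was itself counted for the class.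

In the case of one more pair from this class, no correction is applied: the difference in the gas phase is taken over in the conductor-like model of acetonitrile, and eight times out of ten that misses by 0.7 kcal/mol or less; the lower member stays the lower in 216 of 225 pairs that can be ranked; for a single reaction energy the median shift is 0.5 kcal/mol: above a difference's 0.4 kcal/mol, yet under twice that; the 0.7 kcal/mol reflects how the differences scatter, not how accurate the continuum model is.

This pair's own difference changes by 0.8 kcal/mol between the two settings, outside the rule's 0.7 kcal/mol; and a ranking is possible in the gas phase (the methylseleno member lower) but not in the conductor-like model of acetonitrile.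

How often such an estimate holds was counted on some computed cases of the class; for further cases it may hold less often.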